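`C[C@H:9]1[S:8][CH:3]=[C:1]1Br`

The case discussed here starts from a four-membered ring of one sulfur atom and three carbon atoms, with a methyl substituent and a bromine substituent on its carbon atoms. C9 carries the methyl group and one hydrogen, is the one stereocentre as drawn, and is joined to S8 on one side and to C1 on the other. C1 carries the bromine and is doubly bonded to C3. C3 carries one hydrogen and closes the ring through its bond to S8. S8 carries no substituent. The bromine-bearing carbon therefore stands next to the methyl-bearing carbon, and S8 has C9 and C3 as its two neighbours.

As drawn, the step is `C[C@H:9]1[S:8][CH:3]=[C:1]1Br>>C/[CH:9]=[C:1](\Br)[CH:3]=[S:8]`. As drawn, from left to right, this step is a four-electron ring opening of a 2H-thiete.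

Reading the two sides against each other, S8-C9 breaks and the ring opens. C3-C1 drops to a single bond, S8-C3 rises to a double bond, and C1-C9 rises to a double bond. The bromine stays on C1 and the methyl group stays on C9, so the open chain ends in a carbon-sulfur double bond. What the drawing leaves open is the course between the two ends, and for that the discussion turns to the calculation.

Unless the sentence names something else, read every energy as electronic energy at B3LYP-D3(BJ)/def2-SVP in the gas phase and every barrier as measured from the minimum at the reactant end of the path. In addition, the charges are IAO charges and the bond orders are of Wiberg's kind, in the IAO basis. The path has a single stage.

The atoms to look at along the path are S8 and C9. Once 4% of the stretch of the path in which the bonds change lies behind, the electronic energy at B3LYP-D3(BJ)/def2-SVP in the gas phase has come to 8.9 kcal/mol above the minimum at the reactant end of the path; S8-C9 measures 2.06 Å (bond order 0.89).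

Where does the transition state lie? 55% of the stretch of the path in which the bonds change lies before the transition state. How far has the breaking bond changed at that point? At the transition state the breaking bond stands at 49% of its change in bond order; under 40% counts as early and over 60% as late, so it is central; the per cent of the stretch measures something else, the place on the way. At which place in the stretch does S8-C9 reach the midpoint of its change? S8-C9 is half changed at 56% of the stretch of the path in which the bonds change. How high is the transition state? The calculation gives a barrier of 21.7 kcal/mol in electronic energy above the minimum at the reactant end of the path at B3LYP-D3(BJ)/def2-SVP in the gas phase. Beside it stands a barrier of 27.9 kcal/mol in electronic energy above the minimum at the reactant end of the path at ωB97M-V/def2-TZVP//B3LYP-D3(BJ)/def2-SVP in the gas phase.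

S8 and C9 are the atoms to look at once more. Once 75% of the stretch of the path in which the bonds change lies behind, the electronic energy at B3LYP-D3(BJ)/def2-SVP in the gas phase has come to 18.6 kcal/mol above the minimum at the reactant end of the path; S8-C9 measures 2.66 Å (bond order 0.30). The point at 75% of that stretch is not the path's end: its energy stands 25.0 kcal/mol above the minimum at the product end of the path. The step comes out with a reaction energy of -6.4 kcal/mol in electronic energy between the minima at the two ends of the path at B3LYP-D3(BJ)/def2-SVP in the gas phase.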